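`C=[C:4](C)[C:7](C)(O)[C:8](N)=[O:2]`

Note to self on this one. C7 is a saturated carbon with a methyl and a hydroxyl group on it. Its other two neighbours are C4 and C8. C4 is an alkene carbon with a methyl and a terminal methylene. C8 is the amide carbon, with its amino group and its double bond to O2. The reaction as drawn: `C=[C:4](C)[C:7](C)(O)[C:8](N)=[O:2]>>C=[C:4](C)[O:2]/[C:8](N)=[C:7](\C)O`.

Reading across the arrow, the isopropenyl carbon C4 moves from C7 to O2. C7-C4 breaks and C4-O2 forms. C8-O2 drops to a single bond and C8-C7 rises to a double bond. The hydroxyl group stays on C7 and the amino group stays on C8. The reacting atoms C4, C7, C8 and O2 form a ring of four atoms at the transition state.

The forecaster reasoned that such a shift has no favourable orbital pathway, so the barrier should be very high. It expected the groups on C4, C7 and C8 to soften the step only in part. The forecaster reasoned that an enol ether plus an enol should be a less favourable arrangement than an amide carbonyl and a tertiary alcohol, and it concluded that the step would be uphill with a late transition state. It expected C7-C4 to change before C4-O2, since the carbon-carbon bond would be the weaker partner and would have to loosen first. The whole shift should run in a single continuous stage.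

Now the calculation. Unless something else is named, an energy here is an electronic energy at B3LYP-D3(BJ)/def2-SVP in the gas phase, and a barrier is counted from the minimum at the reactant end of the path. The charges are IAO charges and the bond orders are of Wiberg's kind, in the IAO basis.

Watch C4 between its two partners, O2 and C7: 25% into the stretch of the path in which the bonds change, the electronic energy at B3LYP-D3(BJ)/def2-SVP in the gas phase stands at 59.6 kcal/mol above the minimum at the reactant end of the path; C4-O2 is 2.01 Å long (bond order 0.13), C7-C4 is 1.86 Å long (0.79).

Where does the transition state lie? The transition state comes at 54% of the stretch of the path in which the bonds change. As for its position, the blind forecast that the transition state would be late does not hold: judged by how far the bond changes have come, the transition state is central.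

The calculation places the saddle point at a barrier of 84.2 kcal/mol in electronic energy above the minimum at the reactant end of the path at B3LYP-D3(BJ)/def2-SVP in the gas phase, and beside it stands a barrier of 86.2 kcal/mol in electronic energy above the minimum at the reactant end of the path at ωB97M-V/def2-TZVP//B3LYP-D3(BJ)/def2-SVP in the gas phase. On the height of the climb: the blind forecast of 55.0 kcal/mol for the barrier in electronic energy above the minimum at the reactant end of the path at B3LYP-D3(BJ)/def2-SVP in the gas phase came out 29.2 kcal/mol too low.

Do the two bonds change together or one after the other? C4-O2 is half changed at 51% of the stretch of the path in which the bonds change, and C7-C4 is half changed at 50% of that stretch. C4-O2 and C7-C4 are about equally far along at the transition state. Turning to the sequence, the blind forecast that C7-C4 would change before C4-O2 along the path stays open: the calculation does not settle it. The forecast that the path would run in one stage holds: the path has a single stage.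

Then C4 once more, with O2 and C7 as its partners: 97% into the stretch of the path in which the bonds change, the electronic energy at B3LYP-D3(BJ)/def2-SVP in the gas phase stands at 60.0 kcal/mol above the minimum at the reactant end of the path; C4-O2 is 1.42 Å long (bond order 0.94), C7-C4 is 2.45 Å long (0.05).

At 97% of that stretch the path is not yet at its end: the energy there lies 26.0 kcal/mol above the minimum at the product end of the path. The step carries a 34.0 kcal/mol reaction energy in electronic energy between the minima at the two ends of the path at B3LYP-D3(BJ)/def2-SVP in the gas phase.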